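Bonds to make and break in `Fc1cc(F)cc([C:1](=[O:5])[SiH3:8])c1>>Fc1cc(F)cc([C:1][O:5][SiH3:8])c1`: Si8-O5 forms, Si8-C1 breaks, and C1-O5 drops to a single bond. As drawn, from left to right, this step is a 1,2-shift of silicon from carbon to oxygen in an acylsilane.

Now the reactant, atom by atom, for my own later reference. C1 is the carbonyl carbon. It has three neighbours: O5 through the double bond, Si8 through a single bond, and a ring carbon of the aryl group through another single bond. O5 is a terminal oxygen, with C1 as its one neighbour. Si8 carries four single bonds, three to hydrogen and one to C1, making this a plain silyl group with hydrogen as its only substituent. The aryl group is a six-membered benzene ring with two fluorine atoms, each meta to the ring carbon that holds C1. The two ortho carbons and the para carbon of the ring each bear hydrogen.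

Spectators, as drawn: the ring, both ring fluorines, and the three hydrogens on Si8 stand the same on both sides of the arrow, and the bond from C1 to the ring stays in place. Every atom on both sides is drawn with zero formal charge. The reacting atoms are C1, O5 and Si8.

What is new in the product, `Fc1cc(F)cc([C:1][O:5][SiH3:8])c1`, is the Si8-O5 bond. O5 now bears C1 and Si8, each through a single bond, and C1 is a neutral carbene carbon bearing O5 and the ring carbon.

Electronic energies in the gas phase, barriers from the reactant at its lowest located minimum; both levels on geometries from B3LYP-D3(BJ)/def2-SVP. This step's barrier reads 35.8 kcal/mol at B3LYP-D3(BJ)/def2-SVP and 32.2 kcal/mol at B3LYP-D3(BJ)/def2-TZVP, a move by -3.6 kcal/mol. In its class, 81 steps computed alike, the same change comes to -3.6 kcal/mol in the median and to between -4.1 kcal/mol and -3.2 kcal/mol in eight of ten: this step lies inside that span. The barrier at B3LYP-D3(BJ)/def2-SVP with the class's median added came within 0.5 kcal/mol of the barrier at B3LYP-D3(BJ)/def2-TZVP in eight of ten or more of these steps: allow for as much on a next step of the class. On this step itself 35.8 kcal/mol with the median added gives 32.2 kcal/mol, 0.0 kcal/mol from the 32.2 kcal/mol at B3LYP-D3(BJ)/def2-TZVP: within that allowance; taken as it is, the barrier at B3LYP-D3(BJ)/def2-SVP misses that at B3LYP-D3(BJ)/def2-TZVP by 3.6 kcal/mol; this step is one of the 81 steps counted.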